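A: Take `c1cc(OC[C@@]23O[C@H](CC3)C(C)(C)[C@@H]2/[CH:9]=[CH:5]/C(=O)C)ccc1OC.[CH:2]1[CH:4]=[CH:8]C[CH:3]=1>>CC([C@H:5]1[C@H:3]2C[C@@H:8]([C@@H:9]1[C@H]1C(C)([C@H]3CC[C@]1(COc1ccc(cc1)OC)O3)C)[CH:4]=[CH:2]2)=O`. The forecaster thought at once that both new bonds would form in one step, but unevenly.

B: Unevenly in what sense?

A: It reasoned that the acetyl group would polarise the alkene. It judged C9 to be the electrophilic end because C9 stands beta to the carbonyl. The C9-C8 bond should therefore run ahead of C5-C3.

B: C9 carries a ring carbon that is joined to a carbon with two methyl groups. What did the forecaster make of that substituent?

A: The forecaster reasoned that it would resist close approach of the diene at C9. C9-C8 should then be slightly longer than usual, and the gap to C5-C3 should be somewhat smaller. Polarisation was still expected to decide the matter, with C9-C8 the shorter bond.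

B: And the height of the barrier?

A: The forecaster thought that one acetyl group would lower the barrier moderately against an unactivated alkene. It reasoned that substitution at the beta carbon would raise the barrier again by reducing electrophilicity. It also reasoned that part of the contact between the partners would be lost at the transition state, which would add to the barrier. The forecaster concluded that the barrier should stand above that of a simple enone.

B: What does the calculation say about this step?

A: As drawn, the step is a Diels-Alder reaction. Both energies and geometries are those of OrbMol v2, which is a neural network potential. The potential was built to copy ωB97M-V/def2-TZVPD. Energies and geometries both include a correction from a small network trained on related steps at the potential's target DFT level. Counting starts at the two partners' complex, in gas-phase electronic energy.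

B: How long is C9-C8 at the transition state?

A: The transition state has C9-C8 at 2.14 Å in the transition state. The forecast of 2.15 Å for C9-C8 was 0.01 Å too long.

B: And C5-C3?

A: The same structure shows C5-C3 at 2.31 Å at the saddle point. On this second distance, the guess of 2.35 Å for C5-C3 proved 0.04 Å too long.

B: Which of the two is the shorter?

A: C9-C8 in the transition structure, 2.14 Å, is shorter than C5-C3, 2.31 Å.

B: What do those two bonds look like in the product?

A: The product has C9-C8 at 1.57 Å at the path's product end and a C5-C3 distance of 1.57 Å at the end of the path.

B: How far have the bonds changed at the saddle point?

A: Bond orders (Wiberg) and charges stem from GFN2-xTB. The two new bonds appear as C9-C8 with a bond order of 0.36 in the transition structure and C5-C3 with a bond order of 0.26. The alkene of the substrate contributes C9-C5 with a bond order of 1.45. In the ring of the diene, the calculation gives C8-C4 with a bond order of 1.44, C4-C2 with a bond order of 1.39 and C2-C3 with a bond order of 1.49.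

B: Which way does charge go between the partners?

A: The substrate has taken up electron density at the transition state, and the cyclopentadiene has given up electron density at the transition state.

B: How does the whole step come out in energy?

A: The computation returns a -21.9 kcal/mol reaction energy from one end of the path to the other.

B: And the climb to the saddle point?

A: For the climb, the calculation gives a barrier of 20.5 kcal/mol. The blind guess of 20.5 kcal/mol for the barrier came out right to the printed digit. The start is one located arrangement of the partners, in one conformer, which need not be the lowest. The carbonyl group on the alkene lies away from the diene (exo), and the other approach is not told here.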